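Student: How high is the barrier of this step, and how can one saddle point carry so many different numbers?

Tutor: Let us begin with the drawing: `[N-:7]=[N+:8]=[O:6].C/[CH:3]=[CH:9]\CC#N>>C[C@@H:3]1[N:7]=[N:8][O:6][C@@H:9]1CC#N`. In the alkene, C3 carries a methyl group. Its neighbour C9 carries a methylene group that leads on to the cyano group. C3 and C9 share the double bond. The other partner, `[N-:7]=[N+:8]=[O:6]`, is a chain of three atoms, N7, N8 and O6. Two bonds form, O6-C9 and N7-C3, and a ring of five atoms closes. C9-C3 drops to a single bond, and so does O6-N8.

The step drawn here, read from left to right, is a 1,3-dipolar cycloaddition of nitrous oxide to an alkene.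

The forecaster reasoned that this dipole is a poor one with a strong nitrogen-oxygen bond. Bending it toward the saddle point should cost energy. The forecaster thought the methyl group and the cyanomethyl group too mild to polarize the double bond. It expected a hard climb. Two new single bonds should repay the two pi bonds given up. The forecaster reasoned that the weak nitrogen-oxygen single bond in the ring would take back part of that gain. It expected the loss of stable nitrous oxide to do the same. It expected the product to end below the reactants.

Now for the calculation. The setting, unless another is named: electronic energy, ωB97M-V/def2-TZVP//B3LYP-D3(BJ)/def2-SVP, the gas phase, with a barrier measured from the separated molecules. For this step the calculation arrives at a 28.6 kcal/mol barrier above the separated molecules, in electronic energy at ωB97M-V/def2-TZVP//B3LYP-D3(BJ)/def2-SVP in the gas phase. On the height of the climb, the blind forecast of 31.0 kcal/mol for the barrier in electronic energy above the separated molecules at ωB97M-V/def2-TZVP//B3LYP-D3(BJ)/def2-SVP in the gas phase came out 2.4 kcal/mol too high.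

Now we move from one kind of energy to the next. Zero-point energy comes in with a 29.7 kcal/mol barrier above the separated molecules, in electronic energy with zero-point energy at ωB97M-V/def2-TZVP//B3LYP-D3(BJ)/def2-SVP in the gas phase. Enthalpy brings a 28.8 kcal/mol barrier above the separated molecules, in enthalpy at ωB97M-V/def2-TZVP//B3LYP-D3(BJ)/def2-SVP in the gas phase.

The next quantity is the difference between the saddle point and the starting state with thermal motion counted in, and it is the one that enters the rate of a step.

The harmonic treatment gives a 41.0 kcal/mol barrier above the separated molecules, in free energy (harmonic, 1 atm) at ωB97M-V/def2-TZVP//B3LYP-D3(BJ)/def2-SVP in the gas phase. Treating the low modes separately, the calculation has a 41.0 kcal/mol barrier above the separated molecules, in free energy (low modes after Grimme, 1 atm) at ωB97M-V/def2-TZVP//B3LYP-D3(BJ)/def2-SVP in the gas phase. The other standard state brings a 39.1 kcal/mol barrier above the separated molecules, in free energy (low modes after Grimme, 1 M) at ωB97M-V/def2-TZVP//B3LYP-D3(BJ)/def2-SVP in the gas phase.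

From where is the climb counted? The two partners can also start out as a complex, and that zero gives a 31.3 kcal/mol barrier above the complex of the two partners, in electronic energy at ωB97M-V/def2-TZVP//B3LYP-D3(BJ)/def2-SVP in the gas phase. The same zero appears again with a 34.0 kcal/mol barrier above the complex of the two partners, in free energy (low modes after Grimme, 1 atm) at ωB97M-V/def2-TZVP//B3LYP-D3(BJ)/def2-SVP in the gas phase.

The path ends at `C[C@@H]1N=NO[C@@H]1CC#N`. Its two ends enclose a -11.0 kcal/mol reaction energy between the minima at the two ends of the path, in electronic energy at ωB97M-V/def2-TZVP//B3LYP-D3(BJ)/def2-SVP in the gas phase. The molecules on their own show a -13.6 kcal/mol reaction energy between the separate, relaxed molecules of the two sides, in electronic energy at ωB97M-V/def2-TZVP//B3LYP-D3(BJ)/def2-SVP in the gas phase. The blind forecast of -10.0 kcal/mol for the reaction energy in electronic energy between the separate, relaxed molecules of the two sides at ωB97M-V/def2-TZVP//B3LYP-D3(BJ)/def2-SVP in the gas phase came out 3.6 kcal/mol too high.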